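The step `N[c:6]1[cH:3][cH:1][n:8]([CH3:5])[cH:4]1>>N[C:6]1=[CH:3][CH:1]=[N:8][C@@H:4]1[CH3:5]` carries a methyl group from the ring nitrogen of `Cn1ccc(N)c1` to a neighbouring ring carbon and gives `C[C@H]1N=CC=C1N`. How high is the barrier, and where between reactant and product does the transition state lie? Unless something else is named, an energy here is an electronic energy with zero-point energy at ωB97X-D3/def2-TZVP in the gas phase, and a barrier is counted from the reactant as the data set optimised it. The energies at ωB97X-D3/def2-TZVP are those of the data set of Grambow, Pattanaik and Green; the set checked that the motion of the imaginary mode fits the bonds that change and reports no path followed down from the saddle point; bond orders, charges and any energy named at B3LYP-D3(BJ)/def2-SVP are ours, on the data set's geometries.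

The solution begins with the drawn structures. In the reactant the methyl carbon C5 is bonded to N8, and N8 is bonded to the ring carbons C1 and C4. In the product C5 is bonded to C4, which now holds four single bonds and is a stereocentre, while N8 keeps only its two ring neighbours. So C5-N8 breaks and C5-C4 forms. C5, N8 and C4 are the reacting atoms, and N8 and C4 stay bonded to one another, so the transition state holds a ring of three atoms.

The ring bonds have to be redrawn as well. N8-C1 rises to a double bond and C3-C6 rises to a double bond, while C6-C4 drops to a single bond and C1-C3 drops to a single bond. The amino group stays on C6 in both structures.

Three questions remain open. How is the methyl carbon held between its two partners at the saddle point? How far has each of the two bonds changed there? What does the step cost, and what does the back reaction cost?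

On the geometry, the calculation gives lengths of 1.93 Å for C5-C4 and 1.86 Å for C5-N8 at the transition state. These stand beside a C5-N8 distance of 1.44 Å in the reactant as the data set optimised it and a C5-C4 distance of 1.52 Å in the product as the data set optimised it. The saddle point has a single imaginary frequency of 876i cm-1.

For the second question a definition is needed: by bond order is meant the Wiberg bond order in the IAO basis, by charge the IAO charge, at B3LYP-D3(BJ)/def2-SVP on the data set's geometries. The calculation gives C5-C4 with a bond order of 0.44 at the transition state and C5-N8 with a bond order of 0.48. On how far each has come: C5-C4 has made 44% of its change in bond order, and C5-N8 has made 53% of its change in bond order. On their mean: the two forming and breaking bonds have made 49% of their change in bond order on average. On the position of the saddle point, the transition state is central. Around the ring the calculation gives N8-C1 with a bond order of 1.39 at the transition state, C6-C4 with a bond order of 1.33 and C3-C6 with a bond order of 1.38. The remaining ring bond that changes is C1-C3 with a bond order of 1.41.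

Now the energies. For the forward step the calculation gives a 62.6 kcal/mol barrier in electronic energy with zero-point energy at ωB97X-D3/def2-TZVP in the gas phase (above the reactant as the data set optimised it). The two sides are separated by a reaction energy of 1.8 kcal/mol in electronic energy with zero-point energy at ωB97X-D3/def2-TZVP in the gas phase (between the two sides as the data set optimised them). For the way back the calculation gives a reverse barrier of 60.8 kcal/mol in electronic energy with zero-point energy at ωB97X-D3/def2-TZVP in the gas phase (above the product as the data set optimised it).

The answer: a barrier of 62.6 kcal/mol in electronic energy with zero-point energy at ωB97X-D3/def2-TZVP in the gas phase (above the reactant as the data set optimised it); a central transition state.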